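Are the two new carbon-carbon bonds of this step equally long at the saddle point, or is one of them shorter? The step as drawn is `CC(C/[CH:5]=[CH:7]/C(C[C@H](CC(C)C)O)=O)C.[cH:6]1[cH:3][cH:1][cH:2]o1>>O=C([C@H:7]1[C@H:5](CC(C)C)[C@H:6]2[CH:3]=[CH:1][C@@H:2]1O2)C[C@@H](O)CC(C)C`. This is a Diels-Alder reaction.

Read off the structures, C5-C6 forms and C7-C2 forms. C5-C7 drops to a single bond, C6-C3 and C1-C2 drop to single bonds, and C3-C1 becomes a double bond. The product is a bicycle whose six-membered carbon ring is spanned by an oxygen bridge. C7 carries the ketone carbonyl and C5 a branched alkyl chain, so the two alkene carbons bear different groups. C6 and C2 each bear one hydrogen and the ring oxygen. The hydroxyl group stands on the chain, two bonds beyond the carbonyl carbon. The source of both energies and geometries is OrbMol v2, a neural network potential. The potential was trained to match ωB97M-V/def2-TZVPD. A small network taught on related steps at the potential's target DFT level corrected both geometries and energies.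

What has to be known is the length of each new bond in the one picture at the saddle point. In the computed structure, C7-C2 at the saddle, 2.22 Å, is longer than C5-C6, 1.99 Å. What do those lengths stand beside? The product has C5-C6 of length 1.56 Å at the path's product end and C7-C2 measuring 1.56 Å at the end of the path.

Length alone leaves the electrons unaccounted for, so bond orders come next. GFN2-xTB gave both the charges and the Wiberg bond orders. The two new bonds show a C5-C6 bond order of 0.45 in the transition state and a C7-C2 bond order of 0.30. For the alkene, the saddle point has a C5-C7 bond order of 1.40. For the furan ring, it has a C6-C3 bond order of 1.28, a C3-C1 bond order of 1.55 and a C1-C2 bond order of 1.33.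

Which partner gives up charge? The furan has given up electron density at the transition state, and the substrate has taken up electron density at the saddle point.

Only energy remains to be asked about: how high does the barrier lie, and where does the step come out? Barriers count from the complex of both partners, as gas-phase electronic energy. The climb comes out as an activation barrier of 24.8 kcal/mol. On the product side stands a reaction energy that comes to -7.2 kcal/mol from one end of the path to the other. Just one starting arrangement and conformer of the partners was followed. The carbonyl group on the alkene lies under the diene (endo), and the other approach is not told here.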